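Question: which bonds change in the step `C[Si-:6](C)[S@@H+:3]C>>C[SiH:6](C)[S:3]C`, and how does its computed barrier stand in its class?

The Si6-H3 bond has to be made and the S3-H3 bond has to be broken. The step drawn here, read from left to right, is a shift of a hydrogen from sulfur to silicon in the Lewis adduct of a silylene with a single thiol molecule, the second half of the insertion into the S-H bond, computed in the gas phase.

The reactant is one molecule in which S3 carries a methyl group and H3 and is joined to Si6, which carries two methyl groups. As drawn, S3 bears a formal positive charge and Si6 a formal negative charge, and Si6 has no hydrogen. The silylene part is dimethylsilylene and the thiol part is methanethiol. The product is a neutral silane: Si6 carries the former H3, two methyl groups and S3, four substituents in all, and S3 carries its methyl group and Si6. Both formal charges are gone in the drawing of the product.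

The structures are the gas-phase ones throughout, and a solvent model is laid on them in single-point calculations; the barriers told here are electronic energies, all at B3LYP-D3(BJ)/def2-SVP; the zero of every barrier is the reactant at its lowest located minimum. This step has a barrier of 9.7 kcal/mol in the gas phase and one of 11.6 kcal/mol in a conductor-like polarizable continuum model of toluene; the shift with the change of medium is +1.9 kcal/mol. Among the steps counted for the class, 141 in all, this change of medium moves the barrier by +2.0 kcal/mol in the median; +1.5 kcal/mol to +2.4 kcal/mol covers eight of ten steps; this step is one of the counted; it lies within that span. Should a further step of the class come up, the class's rule gives that step's barrier in the conductor-like model of toluene as the one in the gas phase plus 2.0 kcal/mol; the margin that goes with the estimate is 0.5 kcal/mol, the span's greatest distance from the median; the margin is on the shift alone, not on how true the continuum model is. This step's barrier by the rule is 9.7 kcal/mol plus 2.0 kcal/mol, which is 11.7 kcal/mol, while the conductor-like model of toluene gives 11.6 kcal/mol; the gap, 0.1 kcal/mol, lies inside the margin; with nothing added the gap would be 1.9 kcal/mol.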